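In `COc1ccc([C:6]2=[CH:3][CH2:7][C:8](=O)[O:2][C@@H:4]2C)cc1>>COc1ccc(/[C:6]([CH:3]=[CH2:7])=[CH:4]\C)cc1.O=[C:8]=[O:2]` two bonds have to break, C7-C8 and C4-O2, and the product side as drawn shows no bond between atoms that are unbonded in the reactant. The reactant `COc1ccc([C:6]2=[CH:3][CH2:7][C:8](=O)[O:2][C@@H:4]2C)cc1` is a six-membered ring ester. C8 carries the carbonyl oxygen and is joined to the ring oxygen O2, and O2 is joined to C4. C4 bears a methyl group and a hydrogen and is joined to C6. C6 carries an aryl ring with a methoxy group in the para position and stands in a double bond to C3, and C3 is joined to the methylene carbon C7, which is bonded to C8.

C8 and O2 are directly bonded, so the two breaking bonds are the ring bonds on either side of this pair. Cutting both sets C8 and O2 free, along with the carbonyl oxygen. That fragment is carbon dioxide, `O=[C:8]=[O:2]`, in which O2-C8 rises to a double bond. The four carbons C7, C3, C6 and C4 stay linked as a chain, and this chain is the diene `[CH2:7]=[CH:3]/[C:6](=[CH:4]/C)c1ccc(OC)cc1`. The ring double bond C3-C6 drops to a single bond, while C7-C3 and C6-C4 each rise to a double bond. The aryl ring stays on C6 and the methyl group stays on C4, which is a stereocentre in the reactant as drawn and a doubly bonded carbon at one end of the diene. How high is the saddle point on the way from this ring to these two molecules?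

Each number in a solvent rests on single points at the gas-phase geometries, in electronic energy at B3LYP-D3(BJ)/def2-SVP, and is set against the gas phase; the barrier is counted from the minimum at the reactant end of the path; up to 0.5 kcal/mol counts as about the same. The calculation finds a barrier of 37.1 kcal/mol in the gas phase. This saddle point links the ring ester on one side with the diene and carbon dioxide on the other. The conductor-like model lowers the barrier by 2.5 kcal/mol in acetonitrile and lowers it by 1.2 kcal/mol in toluene. SMD lowers the barrier by 2.0 kcal/mol in acetonitrile and lowers it by 0.8 kcal/mol in toluene. The conductor-like model and SMD lie within 0.5 kcal/mol of each other in the barrier, for each solvent. C8 is bonded to two oxygen atoms in the reactant and in carbon dioxide alike. The charges are IAO charges. The labelled atoms are the ring atoms as drawn, C6, C3, C7, C8, O2 and C4: C7-C8 and C4-O2 break, O2-C8, C7-C3 and C6-C4 each rise to a double bond, and C3-C6 drops to a single bond. At the transition state the labelled atoms bear about as much charge, signs aside, as at the reactant end of the path. Of every 100 steps computed alike whose labelled atoms bear about as much charge, signs aside, at the transition state, acetonitrile in the conductor-like model lowers the barrier in 46, leaves it about the same in 36 and raises it in 18: this step is one of the 46 with the lower barrier; in SMD acetonitrile lowers this step's barrier.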